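`CS[CH:5]=[C:7]=O.COC(=O)OC[CH:1]=[O:8]>>COC(=O)OC[C@@H:1]1[C@H:5](SC)[C:7](=O)[O:8]1`

`O=[C:7]=[CH:5]F.COC(=O)OC[CH:1]=[O:8]>>COC(=O)OC[C@@H:1]1[C@H:5](F)[C:7](=O)[O:8]1`

The two reactions drawn here belong to one class: read from left to right, each is a [2+2] cycloaddition of a ketene with a carbonyl compound to a beta-lactone.

The single change between the two structures is the group on C5 of the ketene: a methylthio group, bound through sulfur, in the methylthio member and a fluorine atom in the fluoro member. In each ketene, C5 also carries one hydrogen and is doubly bonded to C7, the central carbon, which is doubly bonded to its own oxygen. The other molecule is the same in both members: an aldehyde whose carbonyl carbon C1 is doubly bonded to O8 and carries one hydrogen and a methylene group, and that methylene group is linked through oxygen to a methyl carbonate unit. Two bonds form in both members: C5-C1 and C7-O8. C5-C7 drops to a single bond, and C1-O8 drops to a single bond. The varied group stands directly on C5, an atom of the new C5-C1 bond. Each product holds a four-membered ring of three carbons and one oxygen. Around that ring, C1 is joined to C5, C5 to C7, C7 to O8 and O8 to C1. In the product, C7 carries the carbonyl oxygen, C5 carries one hydrogen and the varied group, and C1 carries one hydrogen and the carbonate side chain.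

Each structure is the one optimised at B3LYP-D3(BJ)/def2-SVP, whatever the level of its energy; the kind of energy and the medium stay the same throughout: electronic energy, in the gas phase; at 1.0 kcal/mol or less a gap counts as too close to call; for either member a barrier is the height above the separated molecules.

The methylthio member comes to a barrier of 15.5 kcal/mol at B3LYP-D3(BJ)/def2-SVP, the fluoro member to one of 9.7 kcal/mol; the fluoro member's is the lower by 5.8 kcal/mol.

At B3LYP-D3(BJ)/def2-TZVP the barrier is 20.0 kcal/mol for the methylthio member and 12.4 kcal/mol for the fluoro member; the fluoro member's is the lower by 7.6 kcal/mol.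

From B3LYP-D3(BJ)/def2-SVP to B3LYP-D3(BJ)/def2-TZVP the methylthio member's barrier moves by +4.5 kcal/mol and the fluoro member's by +2.7 kcal/mol; with its sign, as the fluoro member's barrier less the methylthio member's, the gap reads -5.8 kcal/mol and then -7.6 kcal/mol: a move of 1.8 kcal/mol.

Over 461 counted pairs, made of 357 reactions of this class, barriers move by 2.8 kcal/mol in the median, gaps by 0.4 kcal/mol, each taken without its sign; in eight of ten pairs the gap moves by 0.8 kcal/mol at most; among the 338 pairs with a called gap at B3LYP-D3(BJ)/def2-SVP the order is the same at B3LYP-D3(BJ)/def2-TZVP for 323, the other way round for none and too close to call for 15; the count takes in this pair too.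

When a further pair of the class is taken up, the gap at B3LYP-D3(BJ)/def2-TZVP is estimated as the gap at B3LYP-D3(BJ)/def2-SVP, plus or minus 0.8 kcal/mol in eight cases of ten; a single barrier is another matter: its median move, 2.8 kcal/mol, is at least twice the gap's, 0.4 kcal/mol; these numbers are on the change of level alone, not on how true either level is.

For this pair the gap's move is 1.8 kcal/mol: beyond the 0.8 kcal/mol that covers eight cases of ten; and the order stands: the lower barrier is the fluoro member's at B3LYP-D3(BJ)/def2-SVP and at B3LYP-D3(BJ)/def2-TZVP.

How often such an estimate holds was counted on some computed cases of the class; for further cases it may hold less often.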